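A: Take the bonds as drawn in `C[C@H:9]1[C:4](=O)[CH:2]=[C:6]1c1ccc([N+](=O)[O-])cc1>>C/[CH:9]=[C:6](\c1ccc([N+](=O)[O-])cc1)[CH:2]=[C:4]=O`. C4-C9 is the bond that breaks, and the drawing shows no new bond between atoms that were apart.

B: What still holds the four ring atoms together?

A: C2 stays joined to C4 and to C6, and C6 stays joined to C9. In the same step C4-C2 rises to a double bond, C6-C9 rises to a double bond and C2-C6 drops to a single bond.

B: And the groups?

A: The reactant is a four-membered ring with a carbonyl oxygen on C4. A methyl group stands on C9 and a nitrophenyl group stands on C6. On the right the ring is gone: an open chain runs from C9 through C6 and C2 to C4, and C4 still carries its oxygen.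

B: What do we call the step?

A: As drawn, from left to right, this step is an electrocyclic ring opening of a cyclobutenone to a vinylketene.

B: Then three things are open. How high is the saddle point? From where is that height counted? And what becomes of the figure when the level or the surrounding medium is changed?

A: The terms need fixing for that. Read every energy as electronic energy at ωB97M-V/def2-TZVP on geometries from B3LYP-D3(BJ)/def2-SVP in the gas phase unless the sentence names something else, and every barrier as measured from the reactant at its lowest located minimum.

B: The height above the reactant, then.

A: The calculation gives a 27.7 kcal/mol barrier above the reactant at its lowest located minimum, in electronic energy at ωB97M-V/def2-TZVP//B3LYP-D3(BJ)/def2-SVP in the gas phase for this opening.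

B: Is there a second starting point?

A: The minimum at the reactant end of the path is a starting point of its own, and the climb from there comes out as a 27.7 kcal/mol barrier above the minimum at the reactant end of the path, in electronic energy at ωB97M-V/def2-TZVP//B3LYP-D3(BJ)/def2-SVP in the gas phase.

B: Now hold the structures and swap the level. What comes out?

A: Keeping the structures of the saddle point and of the minima on both sides as B3LYP-D3(BJ)/def2-SVP gave them, the barrier in electronic energy above the reactant at its lowest located minimum in the gas phase is 24.9 kcal/mol at B3LYP-D3(BJ)/def2-SVP, 23.6 kcal/mol at B3LYP-D3(BJ)/def2-TZVP, 28.7 kcal/mol at ωB97X-D/6-311+G(d,p), 29.7 kcal/mol at ωB97X-D/def2-SVP and 27.7 kcal/mol at ωB97M-V/def2-TZVP.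

B: Take each one against the level that produced the geometries.

A: Set against B3LYP-D3(BJ)/def2-SVP, B3LYP-D3(BJ)/def2-TZVP//B3LYP-D3(BJ)/def2-SVP lowers the barrier, counted from the reactant at its lowest located minimum, by 1.3 kcal/mol, both in electronic energy in the gas phase.

B: And the next?

A: Set against B3LYP-D3(BJ)/def2-SVP, ωB97X-D/def2-SVP//B3LYP-D3(BJ)/def2-SVP raises the barrier, counted from the reactant at its lowest located minimum, by 4.8 kcal/mol, both in electronic energy in the gas phase.

B: With the other basis set?

A: Set against B3LYP-D3(BJ)/def2-SVP, ωB97X-D/6-311+G(d,p)//B3LYP-D3(BJ)/def2-SVP raises the barrier, counted from the reactant at its lowest located minimum, by 3.8 kcal/mol, both in electronic energy in the gas phase.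

B: What does a surrounding continuum do to the count?

A: Going from the gas phase to a conductor-like polarizable continuum model of toluene at B3LYP-D3(BJ)/def2-SVP, in electronic energy, raises the barrier, counted from the reactant at its lowest located minimum, by 1.1 kcal/mol.

B: The other model of that medium?

A: Going from the gas phase to the SMD (solvation model based on density) continuum model of toluene at B3LYP-D3(BJ)/def2-SVP, in electronic energy, raises the barrier, counted from the reactant at its lowest located minimum, by 1.5 kcal/mol.

B: And a second medium?

A: Going from the gas phase to a conductor-like polarizable continuum model of acetonitrile at B3LYP-D3(BJ)/def2-SVP, in electronic energy, raises the barrier, counted from the reactant at its lowest located minimum, by 2.1 kcal/mol.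

B: With its other model?

A: Going from the gas phase to the SMD (solvation model based on density) continuum model of acetonitrile at B3LYP-D3(BJ)/def2-SVP, in electronic energy, raises the barrier, counted from the reactant at its lowest located minimum, by 2.5 kcal/mol.

B: Where does the step lead?

A: The step has a reaction energy of 0.9 kcal/mol between the minima at the two ends of the path, in electronic energy at B3LYP-D3(BJ)/def2-SVP in the gas phase. It also has a reaction energy of 1.8 kcal/mol between the minima at the two ends of the path, in electronic energy at ωB97M-V/def2-TZVP//B3LYP-D3(BJ)/def2-SVP in the gas phase.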